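Eight alkynes differ in one group, and each meets the same azide: what changes along with the barrier from member to member?

The acetoxymethyl member can stand as the drawn case, `Fc1ccc([N:9]=[N+:1]=[N-:3])cc1.CC(=O)OCC[C:2]#[CH:4]>>CC(=O)OCC[c:2]1[n:3][n:1][n:9](-c2ccc(F)cc2)[cH:4]1`. The azide `[N-:3]=[N+:1]=[N:9]c1ccc(F)cc1` and the alkyne `[CH:4]#[C:2]CCOC(C)=O` give the triazole `CC(=O)OCC[c:2]1[cH:4][n:9](-c2ccc(F)cc2)[n:1][n:3]1`. Two bonds form in every member: N9-C4 and N3-C2. N9 is the azide nitrogen that carries the fluorophenyl ring, and N3 is the terminal nitrogen of the azide. C4 is the alkyne carbon that bears hydrogen, and C2 is the alkyne carbon that bears the side chain. The new ring of the drawn product holds five atoms: N9, N1, N3, C2 and C4. In the acetoxymethyl member the reacting atoms form a ring of five atoms at the transition state.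

The azide is the same throughout, and the variation lies wholly on the alkyne. Every alkyne has one methylene carbon attached to C2, and the varied group stands on that methylene, two bonds from C2. Three of the groups carry a carbonyl. In the methoxycarbonyloxy member, `C#CCOC(=O)OC`, an oxygen is bonded to the methylene itself. In the acetoxymethyl member one extra carbon stands between the methylene and that oxygen, and in the (methoxycarbonyl)methyl member, `C#CCCC(=O)OC`, one extra carbon stands between the methylene and the carbonyl carbon. Four of the groups are rings: the 1,3-dioxolan-2-yl group with two ring oxygens, `C#CCC1OCCO1`; the 3-furyl group with one, `C#CCc1ccoc1`; and the 2-pyridyl and 3-pyridyl groups, `C#CCc1ccccn1` and `C#CCc1cccnc1`, which differ in the place of the ring nitrogen. The propyl member, `C#CCCCC`, has a plain carbon chain.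

How high does the barrier stand for each member? Energies enter here, and with them the convention: the level is ωB97M-V/def2-TZVP//B3LYP-D3(BJ)/def2-SVP in the gas phase, the energies are given in electronic energy and a barrier is counted from the separated molecules, unless something else is named. In rising order of the barrier in electronic energy above the separated molecules at ωB97M-V/def2-TZVP//B3LYP-D3(BJ)/def2-SVP in the gas phase: the methoxycarbonyloxy member, 18.0 kcal/mol, and the acetoxymethyl member, 18.1 kcal/mol, about the same; the (methoxycarbonyl)methyl member, 19.7 kcal/mol, and the 3-furyl member, 19.8 kcal/mol, and the 3-pyridyl member, 20.2 kcal/mol, and the 1,3-dioxolan-2-yl member, 20.4 kcal/mol, and the propyl member, 20.4 kcal/mol, and the 2-pyridyl member, 20.6 kcal/mol, about the same. The spread comes out as a range of 2.6 kcal/mol between the lowest and the highest value of the barrier in electronic energy above the separated molecules at ωB97M-V/def2-TZVP//B3LYP-D3(BJ)/def2-SVP in the gas phase in the series.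

The saddle points offer further quantities to set beside these barriers, and they are best taken one at a time. How far have the two new bonds come there? By bond order is meant the Wiberg bond order in the IAO basis, at B3LYP-D3(BJ)/def2-SVP. The transition state is early in all eight members.

Which of the two new bonds has come further? Take the member with oxygen directly on the methylene. N9-C4 has covered 22% of the way to its product bond order at the transition state of the methoxycarbonyloxy member, and N3-C2 has covered 22% of the way to its product bond order. At the transition state of the methoxycarbonyloxy member, N9-C4 and N3-C2 are about equally far along. Now take the ring with two oxygens. N9-C4 has covered 21% of the way to its product bond order at the transition state of the 1,3-dioxolan-2-yl member, and N3-C2 has covered 23% of the way to its product bond order. At the transition state of the 1,3-dioxolan-2-yl member, N3-C2 and N9-C4 are about equally far along.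

How evenly do the two bonds change in the remaining kinds of group? The plain chain shows a synchronicity of 0.96 at the transition state of the propyl member. The two pyridyl rings show a synchronicity of 0.99 at the transition state of the 2-pyridyl member and a synchronicity of 0.98 at the transition state of the 3-pyridyl member.

The last quantity is a length, taken for all eight members, and the drawn groups give the order of reading. The three groups with a carbonyl have an N9-C4 distance of 2.18 Å at the transition state of the methoxycarbonyloxy member, an N9-C4 distance of 2.16 Å at the transition state of the acetoxymethyl member and an N9-C4 distance of 2.16 Å at the transition state of the (methoxycarbonyl)methyl member. The two rings with oxygen have an N9-C4 distance of 2.22 Å at the transition state of the 1,3-dioxolan-2-yl member and an N9-C4 distance of 2.22 Å at the transition state of the 3-furyl member. The two pyridyl rings have an N9-C4 distance of 2.19 Å at the transition state of the 2-pyridyl member and an N9-C4 distance of 2.20 Å at the transition state of the 3-pyridyl member. The plain chain has an N9-C4 distance of 2.22 Å at the transition state of the propyl member.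

Does the N9-C4 distance at the transition state go along with the barrier here?

Among the eight members, in every pair that differs in both, the lower barrier in electronic energy above the separated molecules at ωB97M-V/def2-TZVP//B3LYP-D3(BJ)/def2-SVP in the gas phase goes with the shorter N9-C4 distance at the transition state; in five further pairs the barrier differs though that distance does not.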